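`CC(C)(C)O[C@H:6]1[CH:7]=[CH:8][CH2:5]1>>CC(C)(C)O/[CH:6]=[CH:7]/[CH:8]=[CH2:5]`

`Brc1ccc([C@H:6]2[CH:7]=[CH:8][CH2:5]2)cc1>>Brc1ccc(/[CH:6]=[CH:7]/[CH:8]=[CH2:5])cc1`

The two reactions drawn here belong to one class: read from left to right, each is an electrocyclic ring opening of a cyclobutene.

Same core in both the tert-butoxy member and the 4-bromophenyl member: a cyclobutene, a four-membered carbon ring with one double bond. Ring atoms are C5, C6, C7 and C8, and the double bond lies between C7 and C8. C5 is a plain methylene, C7 and C8 carry one hydrogen each, and C6 is a stereocentre bearing one hydrogen and the substituent. The bond changes are the same for both: C6-C5 breaks, which opens the ring. C6-C7 rises to a double bond, C8-C5 rises to a double bond, and C7-C8 drops to a single bond. The one group that changes is the substituent on C6, which sits directly on an atom that loses a bond. In the tert-butoxy member, C6 is bonded to an ether oxygen, and that oxygen carries a tertiary carbon with three methyl groups. In the 4-bromophenyl member, C6 is bonded to a carbon of a benzene ring with bromine in the para position. The products are open-chain dienes: C5 is a terminal methylene, the substituent stays on C6, and the C6-C7 double bond is drawn trans.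

Either member's barrier starts from the reactant at its lowest located minimum; at 1.0 kcal/mol or less a gap counts as too close to call; the level and the medium stay the same throughout: B3LYP-D3(BJ)/def2-SVP, in the gas phase; both kinds of energy are asked on one set of geometries, optimised at B3LYP-D3(BJ)/def2-SVP, with the harmonic frequencies from there; zero-point-corrected means that the zero-point energy of the harmonic vibrations is added to the electronic energy.

In electronic energy one finds a barrier of 23.4 kcal/mol for the tert-butoxy member and of 27.3 kcal/mol for the 4-bromophenyl member: the two lie 3.9 kcal/mol apart, and the tert-butoxy member has the lower barrier.

The barriers in the zero-point-corrected energy are 21.8 kcal/mol for the tert-butoxy member and 25.7 kcal/mol for the 4-bromophenyl member; the tert-butoxy member's is the lower by 3.9 kcal/mol.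

Going from electronic energy to the zero-point-corrected energy, the barrier of the tert-butoxy member moves by -1.6 kcal/mol, that of the 4-bromophenyl member by -1.6 kcal/mol: taken as the 4-bromophenyl member's barrier less the tert-butoxy member's, the gap is +3.9 kcal/mol before the change and after, no move to the tenth.

For the 177 pairs counted in this class, which 120 reactions make up, a gap moves by 0.1 kcal/mol in the median where a barrier moves by 1.8 kcal/mol (sizes alone), and by 0.3 kcal/mol or less in eight pairs of ten; the order that is called in electronic energy, in 110 pairs, stands in the zero-point-corrected energy in 109, is turned round in none and is too close to call in 1; this pair is one of those counted.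

Turning to a further pair of the class, the gap in electronic energy carries over to the zero-point-corrected energy as it is, within 0.3 kcal/mol in eight cases of ten; a barrier by itself moves by 1.8 kcal/mol in the median, at least twice as far as a gap (0.1 kcal/mol); what is counted is how the change of the kind of energy carries through a pair, not the error of the harmonic treatment.

With 0.0 kcal/mol, the move of this pair's gap lies within the 0.3 kcal/mol that eight of ten keep; the tert-butoxy member has the lower barrier in electronic energy and in the zero-point-corrected energy alike: the order holds.

How often such an estimate holds was counted on some computed cases of the class; for further cases it may hold less often.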